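Let us write the step on the board and name its bonds: `c1c(ccc(c1)C(=O)Nc1cc(c[c:4]c1OC[CH:3]=[CH2:1])NC(CCC1CCCCC1)=O)O>>[c:4]12cc(NC(=O)CCC3CCCCC3)cc(c2OC[C@@H:3]1[CH2:1])NC(=O)c1ccc(O)cc1`. One bond forms, C3-C4; no bond breaks as drawn, and C1-C3 becomes a single bond. In kind, the step is a five-membered ring closure by an aryl radical onto an allyl group.

Now the neighbours. C4 is the ring carbon that carries the radical, and the ring carbon next to it bears the ether oxygen. From that oxygen a methylene group links to C3, and C3 is double-bonded to the terminal methylene carbon C1. Two amide groups stand on the same ring, on carbons that are not adjacent to C4. In the product the unpaired electron stands on C1, outside the new ring.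

What do we ask of the transition state? How close have C3 and C4 come, and how long is C1-C3 there? We set the three pictures side by side. The reactant has C1-C3 measuring 1.32 Å at the path's reactant end. The transition state shows C3-C4 measuring 2.32 Å at the saddle point and a C1-C3 distance of 1.34 Å at the saddle. The product has C3-C4 measuring 1.52 Å at the path's end and a C1-C3 distance of 1.48 Å in the path's last minimum.

What does it cost to reach that transition state? The source of both geometries and energies is a neural network potential, OrbMol v2. For the energies, the zero is the minimum on the reactant side, with gas-phase free energy (low modes treated after Grimme, at 298 K and 1 atm). The calculation puts the step at a 2.9 kcal/mol barrier. And the energy of the whole step? For that we write down a -32.3 kcal/mol reaction energy between the path's two minima. The path began from a single starting conformer. The potential was built to copy ωB97M-V/def2-TZVPD.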